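`C[c:5]1c(=O)o[cH:2][cH:7][cH:9]1.CS[C:6]#[CH:4]`

Which bonds must you make and break among C5, C6, C2 and C4? Read the step as drawn: `C[c:5]1c(=O)o[cH:2][cH:7][cH:9]1.CS[C:6]#[CH:4]>>CS[C:6]1=[CH:4][C@@H:2]2OC(=O)[C@@:5]1(C)[CH:9]=[CH:7]2`. The step drawn here, read from left to right, is a Diels-Alder reaction of a 2-pyrone with an alkyne.

On the left you have two molecules. One is a pyrone, a six-membered ring that holds one oxygen. Its ring runs from C5 through C9, C7 and C2 to the ring oxygen, then to the carbonyl carbon and back to C5. The other is a terminal alkyne, with C6 triple-bonded to C4. On the right stands one molecule, a bicycle. What is new there? Two bonds form: C5-C6 and C2-C4. And what is gone? No bond breaks outright; the remaining changes are changes of bond order. Write the pyrone with double bonds at C5-C9 and C7-C2. Then C5-C9 drops to a single bond, C7-C2 drops to a single bond, and C9-C7 rises to a double bond. C6-C4, a triple bond on the left, is a double bond on the right. What sits at the reacting atoms? C5 carries a methyl group and C2 a hydrogen; C6 carries the sulfur of a methylthio group and C4 a hydrogen. In the product, C2 and C5 are bridgeheads, with three bridges between them.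

Only the level of the energy changes: the geometries are those of B3LYP-D3(BJ)/def2-SVP; each reaction energy is taken between the separate, relaxed molecules of the two sides; electronic energies in the gas phase are used throughout. From M06-2X/def2-TZVP to ωB97M-V/def2-TZVP this step's reaction energy goes from -31.8 kcal/mol to -36.9 kcal/mol; that is a shift of -5.1 kcal/mol. Among the 389 steps counted for this class, the shift has its median at -4.9 kcal/mol; -5.9 kcal/mol to -4.3 kcal/mol holds eight of ten; among those counted, this step lies inside that span. As to a further step of the class, take 4.9 kcal/mol off the value at M06-2X/def2-TZVP, and the result estimates its reaction energy at ωB97M-V/def2-TZVP, allowing 1.0 kcal/mol, as far as that span reaches from the median; that margin is on the change of level alone. For this step the rule yields -31.8 kcal/mol less 4.9 kcal/mol, that is -36.7 kcal/mol; the value computed at ωB97M-V/def2-TZVP is -36.9 kcal/mol, 0.2 kcal/mol away, inside the margin.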